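`C[N:9]1[C:7](=[O:4])[C:5](=O)[C:3](Cl)=[C:6]1c1cccc(C(F)(F)F)c1>>C/[N:9]=[C:6](\c1cccc(C(F)(F)F)c1)[C:3](Cl)=[C:5]=O.[C-:7]#[O+:4]`

`C[N:9]1[C:7](=[O:4])[C:5](=O)[C:3](Cl)=[C:6]1c1c(F)c(F)c(F)c(F)c1F>>C/[N:9]=[C:6](\c1c(F)c(F)c(F)c(F)c1F)[C:3](Cl)=[C:5]=O.[C-:7]#[O+:4]`

Each of the two reactions drawn here, read from left to right, is a loss of carbon monoxide from a pyrrole-2,3-dione to an imidoylketene.

The single change between the two structures is the aryl group on C6: the 3-(trifluoromethyl)phenyl member bears a phenyl ring with a trifluoromethyl group meta to the ring carbon bound to C6, and the pentafluorophenyl member bears a phenyl ring with fluorine on all five remaining ring carbons. Everything else in the two reactants is drawn alike. Each reactant is built on a five-membered ring of four carbons and one nitrogen. In that ring N9 carries a methyl group and is bonded to C7 and C6; C7 is a carbonyl carbon with O4, and C5 next to it is also a carbonyl carbon; C3 carries chlorine and is double-bonded to C6. In both members the ring opens: two bonds break, N9-C7 and C7-C5, and no new bond forms. Along the chain that remains, N9-C6 rises to a double bond, C3-C6 drops to a single bond and C5-C3 rises to a double bond; in the fragment that leaves, C7-O4 rises to a triple bond. The changed group sits on C6, an atom that keeps all its neighbours as drawn and stands next to N9, which loses its bond to C7. One product is the imidoylketene, an open chain that still holds the aryl group, the chlorine and the methyl group, with C5 as its ketene carbon. The other product is carbon monoxide, made of C7 and O4.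

The numbers compared are electronic energies in the gas phase; the energies at both levels rest on the geometries optimised at B3LYP-D3(BJ)/def2-SVP; at 1.0 kcal/mol or less a gap counts as too close to call; for either member a barrier is the height above the reactant at its lowest located minimum.

At B3LYP/def2-SVP, the 3-(trifluoromethyl)phenyl member has a barrier of 50.7 kcal/mol and the pentafluorophenyl member one of 49.0 kcal/mol; between the two lies a gap of 1.7 kcal/mol, the pentafluorophenyl member being the lower.

At B3LYP-D3(BJ)/def2-SVP the calculation gives 50.2 kcal/mol for the 3-(trifluoromethyl)phenyl member and 48.2 kcal/mol for the pentafluorophenyl member; between the two lies a gap of 2.0 kcal/mol, the pentafluorophenyl member being the lower.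

With the change of level the 3-(trifluoromethyl)phenyl member's barrier moves by -0.5 kcal/mol and the pentafluorophenyl member's by -0.8 kcal/mol; taken as the pentafluorophenyl member's barrier less the 3-(trifluoromethyl)phenyl member's, the gap is -1.7 kcal/mol at B3LYP/def2-SVP and -2.0 kcal/mol at B3LYP-D3(BJ)/def2-SVP, a move of 0.3 kcal/mol.

With 202 pairs of 139 reactions of this class counted, the median size of a barrier's move is 0.6 kcal/mol, that of a gap's move 0.2 kcal/mol; 0.3 kcal/mol or less is the move of eight gaps in ten; where the gap is called at B3LYP/def2-SVP, in 143 pairs, the order holds at B3LYP-D3(BJ)/def2-SVP in 136, turns in none and is too close to call in 7; this pair is one of those counted.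

When a further pair of the class is taken up, the gap at B3LYP-D3(BJ)/def2-SVP is estimated as the gap at B3LYP/def2-SVP, plus or minus 0.3 kcal/mol in eight cases of ten; against a gap's 0.2 kcal/mol, a barrier's own median move is 0.6 kcal/mol: twice as much or more; none of these numbers says how accurate either level is.

Worked on this pair: a move of 0.3 kcal/mol, within the allowance of 0.3 kcal/mol; the pair's order holds: the pentafluorophenyl member has the lower barrier at B3LYP/def2-SVP and at B3LYP-D3(BJ)/def2-SVP.

How often such an estimate holds was counted on some computed cases of the class; for further cases it may hold less often.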